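`CO[B:9](OC)[CH2:8][C:7]#[CH:1].CCC[CH:2]=[O:5]>>CCC[C@H:2]([CH:1]=[C:7]=[CH2:8])[O:5][B:9](OC)OC`

`CO[B:9](OC)[CH2:8][C:7]#[CH:1].FC(F)[CH:2]=[O:5]>>CO[B:9](OC)[O:5][C@H:2](C(F)F)[CH:1]=[C:7]=[CH2:8]`

The two reactions shown share their class: either one, taken from left to right as drawn, is a propargylboration of an aldehyde, in which the far end of the triple bond takes the carbonyl carbon over a ring of six.

Both left-hand sides hold the same boron compound, `[CH:1]#[C:7][CH2:8][B:9](OC)OC`, in which B9 bears two methoxy groups and is bonded to the methylene carbon C8; C8 is bonded to the alkyne carbon C7, and C1 is the terminal alkyne carbon. Beside it stands an aldehyde with carbonyl carbon C2 and carbonyl oxygen O5: `CCC[CH:2]=[O:5]` in the propyl member, `[O:5]=[CH:2]C(F)F` in the difluoromethyl member. Each right-hand side is one molecule, `[CH2:8]=[C:7]=[CH:1][C@@H:2](CCC)[O:5][B:9](OC)OC` in the propyl member and `[CH2:8]=[C:7]=[CH:1][C@H:2]([O:5][B:9](OC)OC)C(F)F` in the difluoromethyl member. In it, C1, C7 and C8 form an allene with C8 as its methylene end, and B9 bears three oxygen atoms. Two new bonds stand on the right-hand side, C1-C2 and B9-O5, and C8-B9 is lost. O5-C2 drops to a single bond, and C7-C8 rises to a double bond. C1-C7 is a triple bond on the left-hand side and a double bond on the right-hand side. The one changed group is the substituent on C2, propyl in one member and difluoromethyl in the other. On the left-hand side it sits on the carbonyl carbon; on the right-hand side it sits on the same atom, now bonded to O5 and C1, and so it stands on an atom whose bonds change.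

Two reaction energies within 1.0 kcal/mol of each other are too close to call; otherwise the more negative one is named as the lower; both reaction energies are defined alike: the difference between the separate, relaxed molecules of the two sides, with the left-hand side subtracted; the four numbers rest on the structures optimised in the gas phase; neither the kind of energy nor the level changes: each number is an electronic reaction energy at B3LYP-D3(BJ)/def2-SVP.

For the reaction energy in the gas phase the calculation returns -47.5 kcal/mol for the propyl member and -55.8 kcal/mol for the difluoromethyl member: a difference of 8.3 kcal/mol, and the difluoromethyl member lies lower.

In a conductor-like polarizable continuum model of acetonitrile the propyl member shows a reaction energy of -42.8 kcal/mol, the difluoromethyl member one of -52.5 kcal/mol, so that the difluoromethyl member lies 9.7 kcal/mol lower.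

The difference, the difluoromethyl member's reaction energy less the propyl member's, is itself a reaction energy: that of a formal exchange, the difluoromethyl member's reaction run forwards and the propyl member's run backwards.

The propyl member's reaction energy shifts by +4.7 kcal/mol between the gas phase and the conductor-like model of acetonitrile; the difluoromethyl member's shifts by +3.3 kcal/mol; the difference was -8.3 kcal/mol and becomes -9.7 kcal/mol: a change of 1.4 kcal/mol.

For this class the count runs over 37 pairs, which draw on 41 reactions: a reaction energy shifts by 3.5 kcal/mol in the median, a difference by 0.4 kcal/mol (sizes only); eight in ten differences change by 0.8 kcal/mol at most; a lower member can be named in the gas phase in 26 pairs: in the conductor-like model of acetonitrile the same member is lower in 26, the other in none, and the call is too close in none; this pair was itself counted for the class.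

If a further pair from the class is to be judged, take the difference as it stands in the gas phase and use that value in the conductor-like model of acetonitrile: eight pairs out of ten stay within 0.8 kcal/mol; the ranking is kept in 26 of 26 ranked pairs; single reaction energies are shifted at least twice as much, 3.5 kcal/mol against 0.4 kcal/mol in the median; the accuracy of the continuum model is not what these counts test.

The rule, applied to this pair, misses by 1.4 kcal/mol, outside the 0.8 kcal/mol allowed; and the difluoromethyl member keeps the lower reaction energy from the gas phase to the conductor-like model of acetonitrile.

How often such an estimate holds was counted on some computed cases of the class; for further cases it may hold less often.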